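`CCC(=O)/[C:6]([CH:2]=[CH2:4])=[CH:8]/[C:1](C)=[C:5]=O`

A methyl group sits on C1, next to the ketene carbon C5, and a propanoyl group sits on C6, in the reaction `CCC(=O)/[C:6]([CH:2]=[CH2:4])=[CH:8]/[C:1](C)=[C:5]=O>>CCC(=O)[C:6]1=[CH:2][CH2:4][C:5](=O)[C:1](C)=[CH:8]1`.

As drawn, from left to right, this step is a six-electron ring closure of a dienylketene to a cyclohexa-2,4-dienone.

What is the reactant? It is an open chain. The ketene end is C5, double-bonded to its oxygen and to C1. C1 bears the methyl group and is joined by a single bond to C8. C8 carries one hydrogen and a double bond to C6. C6 bears the propanoyl group and a vinyl group, whose inner carbon C2 is double-bonded to the terminal methylene carbon C4.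

Which bonds change? One new bond forms: C5-C4, between the ketene carbon and the methylene end of the vinyl group. C1-C8 rises to a double bond, and so does C6-C2. C5-C1, C8-C6 and C2-C4 each drop to a single bond.

What is new in the product? It holds a six-membered carbon ring, closed by C5-C4, in which C5 is a ketone carbon and C4 a ring methylene group.

Barriers from the minimum at the reactant end of the path, in electronic energy, in the gas phase, on geometries optimised at B3LYP-D3(BJ)/def2-SVP.

The barrier of this step: 5.5 kcal/mol at B3LYP-D3(BJ)/def2-SVP; 6.2 kcal/mol at B3LYP-D3(BJ)/def2-TZVP; the move, +0.7 kcal/mol.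

Among the 62 steps of its class computed alike the median move is +1.0 kcal/mol; between +0.8 kcal/mol and +1.2 kcal/mol lie eight of ten: this step lies under the lower end of that span.

Take the barrier at B3LYP-D3(BJ)/def2-SVP of a next step computed alike and add the median of its class; the barrier at B3LYP-D3(BJ)/def2-TZVP should lie within 0.2 kcal/mol of that: of the steps counted, eight of ten or more bear that out.

If nothing is added, this step's barrier at B3LYP-D3(BJ)/def2-SVP is 0.7 kcal/mol off the one at B3LYP-D3(BJ)/def2-TZVP; once the median is added the distance is 0.3 kcal/mol (the sum: 6.5 kcal/mol): outside the allowance.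

This step does not belong to the 62 steps counted.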